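`C[CH2:5][C:3](=O)[CH:8]=[N+:2]=[N-:6]`

In the reactant the carbonyl carbon C3 carries an ethyl group, attached through its methylene carbon C5, and is also bonded to C8, which bears one hydrogen and the diazo group made up of N2 and N6. The reaction as drawn is `C[CH2:5][C:3](=O)[CH:8]=[N+:2]=[N-:6]>>C[CH2:5][CH:8]=[C:3]=O.[N:2]#[N:6]`. The step drawn here, read from left to right, is a Wolff rearrangement. The reactant is a diazo ketone with an unbranched chain of four carbon atoms, running from the methyl carbon through C5 and C3 to C8. C3 has three neighbours: the carbonyl oxygen, C5 and C8. C8 also has three neighbours: C3, its hydrogen and N2. C5 holds two hydrogens and the methyl carbon in addition to its bond to C3. In the diazo group, N2 carries the formal positive charge and N6 the formal negative charge, and both C8-N2 and N2-N6 are drawn as double bonds. One molecule on the left gives two on the right, the ketene `C[CH2:5][CH:8]=[C:3]=O` and dinitrogen `[N:2]#[N:6]`. Two bonds break in this step and one forms. C5-C3 breaks, which detaches the ethyl group from the carbonyl carbon. C8-N2 breaks, which detaches both nitrogen atoms from the carbon chain. The new bond C5-C8 joins the methylene carbon of the ethyl group to the carbon that held the diazo group. C3-C8 rises to a double bond, and N2-N6 is drawn as a triple bond in the uncharged dinitrogen. C8 now bears the ethyl group and its hydrogen, and C3 has two neighbours, C8 and the oxygen. In this class one molecule passes through the saddle point; level, geometries and harmonic frequencies: B3LYP-D3(BJ)/def2-SVP, gas phase; both barriers count from the reactant at its lowest located minimum. Zero-point energy is what a molecule's vibrations keep at absolute zero; a barrier takes in its change from starting point to saddle point. This reaction's barrier: 44.5 kcal/mol in electronic energy, 40.9 kcal/mol with zero-point energy; the correction is -3.6 kcal/mol. 104 reactions counted for the class: a median correction of -3.6 kcal/mol, four in five between -3.9 kcal/mol and -3.3 kcal/mol. A margin of 0.3 kcal/mol around the electronic barrier less 3.6 kcal/mol took in at least four in five of these reactions: keep it for a further reaction. 44.5 kcal/mol less 3.6 kcal/mol leaves 40.9 kcal/mol; computed: 40.9 kcal/mol; the gap, 0.0 kcal/mol, lies inside the margin. With the geometries unchanged, a better level, ωB97M-V/def2-TZVP, gives this step an electronic barrier of 34.1 kcal/mol.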